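The question is which bonds change in the step `C[CH2:9][CH2:8][C@:7](C)(N)[CH:5]=O>>C[C:7](N)=[CH2:8].C[CH2:9][CH:5]=O`, what barrier it has, and how that barrier stands among the steps of its class. As drawn, C7 is a quaternary carbon that bears an amino group, a methyl group, the formyl carbon C5 and the methylene carbon C8. C5 bears the formyl oxygen and one hydrogen. C8 has C9 as its neighbour along the chain, and C9 is a second methylene carbon that ends in a methyl group. The reactant `C[CH2:9][CH2:8][C@:7](C)(N)[CH:5]=O` is an open chain with a stereocentre at C7, and it holds no ring and no formal charge. A class means here the same pattern of bonds that form, break or change their order, between the same elements; its members are steps of two public data sets, computed anew.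

The step takes one molecule apart into two. C7-C5 breaks and C8-C9 breaks, while C9-C5 forms. The reacting atoms are the four carbons C5, C7, C8 and C9, and at the saddle point they form a ring of four atoms. C7-C8 rises to a double bond. Every hydrogen stays on its carbon, and the amino group stays on C7. The new double bond gives `[CH2:8]=[C:7](C)N`, in which C7 bears the amino and methyl groups, is no longer a stereocentre, and has C8 as a terminal methylene carbon. The new C9-C5 bond gives the aldehyde propanal, `C[CH2:9][CH:5]=O`, in which the formyl carbon C5 now sits on C9.

On geometries from B3LYP-D3(BJ)/def2-SVP throughout: electronic energies in the gas phase, with barriers from the minimum at the reactant end of the path. The barrier of this step: 86.1 kcal/mol at B3LYP/def2-SVP; 86.7 kcal/mol at B3LYP-D3(BJ)/def2-SVP; the move, +0.6 kcal/mol. In its class, 413 steps computed alike, the same change comes to -0.5 kcal/mol in the median and to between -1.3 kcal/mol and +0.1 kcal/mol in eight of ten: this step lies over the upper end of that span. A small median move, -0.5 kcal/mol: what counts on a next step of this class computed alike is the allowance, 0.8 kcal/mol around the barrier at B3LYP/def2-SVP with the median added: it held in eight of ten or more of these steps. On this step itself 86.1 kcal/mol with the median added gives 85.6 kcal/mol, 1.1 kcal/mol from the 86.7 kcal/mol at B3LYP-D3(BJ)/def2-SVP: outside that allowance; taken as it is, the barrier at B3LYP/def2-SVP misses that at B3LYP-D3(BJ)/def2-SVP by 0.6 kcal/mol; this step is itself among the 413 steps counted.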